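`O=[N+]([O-])c1ccc(-[c:8]2[o:1][c:7](=O)[s:2][n:4]2)o1>>O=[C:7]=[O:1].O=[N+]([O-])c1ccc([C:8]#[N+:4][S-:2])o1`

`O=[c:7]1[o:1][c:8](-c2ccc(-c3cc(F)cc(F)c3)o2)[n:4][s:2]1>>O=[C:7]=[O:1].Fc1cc(F)cc(-c2ccc([C:8]#[N+:4][S-:2])o2)c1`

Each of the two reactions drawn here, read from left to right, is a loss of carbon dioxide from a 1,3,4-oxathiazol-2-one to a nitrile sulfide.

The single change between the two structures is one substituent on the furan ring: the nitro member carries a nitro group at the position where the 3,5-difluorophenyl member carries a phenyl ring with a fluorine on each of its two meta carbons. The rest of the two reactants is drawn alike. Each holds a five-membered ring of one oxygen, one sulfur, one nitrogen and two carbons. Around that ring, C8 is bonded to O1 and N4, C7 to O1 and S2, and S2 to N4; C7 also bears a carbonyl oxygen, and C8 bears the furan ring.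

In both members, two bonds break, C8-O1 and S2-C7, and no bond forms between atoms that were apart. C7-O1 rises to a double bond, and C8-N4 rises to a triple bond. The changed group stands on neither a reacting atom nor a neighbour of one: it sits on the furan carbon on the other side of the furan oxygen from the carbon attached to C8.

The products are carbon dioxide, built from C7, O1 and the carbonyl oxygen, and a nitrile sulfide, in which the furan ring stays on C8 and the chain runs from C8 through N4 to a terminal S2, with a formal positive charge on N4 and a formal negative charge on S2.

Both members' barriers are counted from the reactant at its lowest located minimum; no structure is optimised anew in the solvent model: the geometries are the gas-phase ones; gaps of 1.0 kcal/mol or less are left uncalled; electronic energy and the level B3LYP-D3(BJ)/def2-SVP apply to every barrier here.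

The nitro member comes to a barrier of 36.3 kcal/mol in the gas phase, the 3,5-difluorophenyl member to one of 35.4 kcal/mol: 0.9 kcal/mol apart, and so too close to call.

In a conductor-like polarizable continuum model of acetonitrile, the nitro member has a barrier of 37.2 kcal/mol and the 3,5-difluorophenyl member one of 35.4 kcal/mol; the gap is 1.8 kcal/mol, and the lower barrier is the 3,5-difluorophenyl member's.

Set against the gas phase, the conductor-like model of acetonitrile moves the nitro member's barrier by +0.9 kcal/mol and the 3,5-difluorophenyl member's by 0.0 kcal/mol; the 3,5-difluorophenyl member's barrier less the nitro member's makes a gap of -0.9 kcal/mol before the change and of -1.8 kcal/mol after, a move of 0.9 kcal/mol.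

Across 189 counted pairs of 157 reactions in this class, a single barrier moves by a median of 1.1 kcal/mol, the gap of a pair by a median of 0.5 kcal/mol, signs left aside; eight of ten gaps stay within 1.3 kcal/mol; the order that is called in the gas phase, in 73 pairs, stands in the conductor-like model of acetonitrile in 51, is turned round in none and is too close to call in 22; the count takes in this pair too.

Where a further pair of the class comes in, the gap in the conductor-like model of acetonitrile is usually found within 1.3 kcal/mol of the gap in the gas phase; the barriers themselves move at least twice as far: 1.1 kcal/mol in the median against 0.5 kcal/mol; these numbers are on the change of medium alone, not on how true the continuum model is.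

Worked on this pair: a move of 0.9 kcal/mol, within the allowance of 1.3 kcal/mol; in the gas phase the two are too close to call; in the conductor-like model of acetonitrile the 3,5-difluorophenyl member has the lower barrier.

How often such an estimate holds was counted on some computed cases of the class; for further cases it may hold less often.

B3LYP-D3(BJ)/def2-SVP puts the gas-phase barriers too low: on the same geometries ωB97M-V/def2-TZVP gives 45.5 kcal/mol for the nitro member and 43.9 kcal/mol for the 3,5-difluorophenyl member.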